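Question: for the rearrangement `CCOC(=O)/[CH:2]=[CH:8]/[CH2:5][O:3][C:4](OC)=[CH2:7]>>CCOC(=O)[C@H:2]([CH2:7][C:4](OC)=[O:3])[CH:8]=[CH2:5]`, how high is the barrier at each of three levels of theory when the structures are kept as optimised at one of them?

The bonds come before anything else. C7-C2 forms, and O3-C5 breaks. Around these two, the drawn structures show four adjustments. C4-O3 rises to a double bond, giving the carbonyl of the new methyl ester. C5-C8 rises to a double bond, giving the terminal vinyl group. C7-C4 drops to a single bond, and C8-C2 drops to a single bond. The reactant `[CH2:7]=[C:4](OC)[O:3][CH2:5]/[CH:8]=[CH:2]/C(=O)OCC` carries its ethyl ester group on C2, and C2 is also the carbon that receives C7. In the product `[CH2:5]=[CH:8][C@@H:2]([CH2:7][C:4](=[O:3])OC)C(=O)OCC`, C2 is a stereocentre bearing the ethyl ester group, the vinyl group and the methylene C7. At the saddle point the reacting atoms C2, C8, C5, O3, C4 and C7 form a ring of six atoms, in a boat shape, with the carbonyl of the ethyl ester group s-trans to the reacting C8-C2 double bond. The saddle point and the minima on both sides were optimised at B3LYP-D3(BJ)/def2-SVP in the gas phase; each other level is a single point on those structures.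

What does the climb cost at the level of the optimisation, and what do the other two levels make of it? A convention is needed at this point: what follows is electronic energy at B3LYP-D3(BJ)/def2-SVP in the gas phase wherever nothing else is named, with each barrier counted from the reactant at its lowest located minimum.

As for the barriers, with the saddle point and the minima on both sides kept as optimised at B3LYP-D3(BJ)/def2-SVP, the barrier in electronic energy above the reactant at its lowest located minimum in the gas phase comes to 22.8 kcal/mol at B3LYP-D3(BJ)/def2-SVP, 25.4 kcal/mol at B3LYP/6-31G(d) and 28.0 kcal/mol at ωB97X-D/6-311+G(d,p).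

What does the rearrangement release? At the level of the optimisation the step has a reaction energy of -32.5 kcal/mol in electronic energy between the separate, relaxed molecules of the two sides at B3LYP-D3(BJ)/def2-SVP in the gas phase. Next stands a reaction energy of -32.1 kcal/mol in electronic energy between the separate, relaxed molecules of the two sides at B3LYP/6-31G(d)//B3LYP-D3(BJ)/def2-SVP in the gas phase. The third level yields a reaction energy of -35.9 kcal/mol in electronic energy between the separate, relaxed molecules of the two sides at ωB97X-D/6-311+G(d,p)//B3LYP-D3(BJ)/def2-SVP in the gas phase.

How does each single point shift the barrier? Set against B3LYP-D3(BJ)/def2-SVP, B3LYP/6-31G(d)//B3LYP-D3(BJ)/def2-SVP raises the barrier, counted from the reactant at its lowest located minimum, by 2.5 kcal/mol, both in electronic energy in the gas phase. Set against B3LYP-D3(BJ)/def2-SVP, ωB97X-D/6-311+G(d,p)//B3LYP-D3(BJ)/def2-SVP raises the barrier, counted from the reactant at its lowest located minimum, by 5.2 kcal/mol, both in electronic energy in the gas phase.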